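Notes to self. Same two molecules on all four paths: the diene `Cl[C:1]1=[CH:2][CH:6]=[CH:4]CC1`, chlorine on C1, and the aldehyde `O=C[CH:3]=[CH2:5]`, formyl group on C3 and a methylene end at C5. The diene ends are C1 and C4; the alkene of the aldehyde offers C3 and C5. Two pairings are possible. On the meta paths, C1-C5 and C4-C3 form. On the ortho paths, C1-C3 and C4-C5 form. In the ortho products C1 and C3 are directly bonded: the carbon with the chlorine is joined to the carbon with the formyl group. In the meta products C5 stands between those two carbons. The other bond changes are common ground: C2-C6 rises to a double bond, while C1-C2, C6-C4 and C3-C5 each drop to a single bond. The two methylene groups of the diene ring take no part in any of this. Each pairing then comes in an exo and an endo form, with the same bonds under a different name and a different product: exo meta `O=C[C@@H]1C[C@@]2(Cl)C=C[C@@H]1CC2`, exo ortho `O=C[C@@H]1C[C@H]2C=C[C@]1(Cl)CC2`, endo meta `O=C[C@H]1C[C@@]2(Cl)C=C[C@@H]1CC2`, endo ortho `O=C[C@@H]1C[C@@H]2C=C[C@@]1(Cl)CC2`. At all four transition states the reacting atoms form a ring of six atoms, and the aldehyde's carbonyl group is s-cis to the reacting C3-C5 double bond.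

What is open? How far has each new bond come at each transition state, and are the two new bonds in step? How high is each barrier? Does the pairing or the exo and endo choice leave a mark on those barriers? And what do the four reaction energies look like?

Bond progress needs a definition: the bond orders are of Wiberg's kind, in the IAO basis, at B3LYP-D3(BJ)/def2-SVP. The first transition state has C1-C5 at 2.12 Å and C4-C3 at 2.49 Å at the transition state of the exo meta path. C1-C5 has covered 43% of the way to its product bond order, and C4-C3 has covered 26% of the way to its product bond order. The next one has C1-C3 at 2.57 Å and C4-C5 at 2.07 Å at the transition state of the exo ortho path. C1-C3 has covered 22% of the way to its product bond order, and C4-C5 has covered 46% of the way to its product bond order. Then comes C1-C5 at 2.11 Å and C4-C3 at 2.45 Å at the transition state of the endo meta path. C1-C5 has covered 43% of the way to its product bond order, and C4-C3 has covered 26% of the way to its product bond order. The fourth transition state has C1-C3 at 2.59 Å and C4-C5 at 2.03 Å at the transition state of the endo ortho path. C1-C3 has covered 20% of the way to its product bond order, and C4-C5 has covered 49% of the way to its product bond order.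

Now for the heights of these saddle points: energies are given in electronic energy at ωB97M-V/def2-TZVP//B3LYP-D3(BJ)/def2-SVP in the gas phase, unless something else is named, and a barrier is counted from the separated molecules. The calculation gives a 19.1 kcal/mol barrier in electronic energy above the separated molecules at ωB97M-V/def2-TZVP//B3LYP-D3(BJ)/def2-SVP in the gas phase on the exo meta path. Next comes an 18.5 kcal/mol barrier in electronic energy above the separated molecules at ωB97M-V/def2-TZVP//B3LYP-D3(BJ)/def2-SVP in the gas phase on the exo ortho path. The third path shows a 17.7 kcal/mol barrier in electronic energy above the separated molecules at ωB97M-V/def2-TZVP//B3LYP-D3(BJ)/def2-SVP in the gas phase on the endo meta path. The fourth shows a 16.4 kcal/mol barrier in electronic energy above the separated molecules at ωB97M-V/def2-TZVP//B3LYP-D3(BJ)/def2-SVP in the gas phase on the endo ortho path.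

Set the two endo paths side by side. The endo ortho path is favoured over the endo meta path, of the paths computed. Put as a gap, going from the endo meta path to the endo ortho path lowers the barrier in electronic energy above the separated molecules at ωB97M-V/def2-TZVP//B3LYP-D3(BJ)/def2-SVP in the gas phase by 1.3 kcal/mol, from 17.7 kcal/mol to 16.4 kcal/mol. Looking across all four, the lowest barrier in electronic energy above the separated molecules at ωB97M-V/def2-TZVP//B3LYP-D3(BJ)/def2-SVP in the gas phase in the series is 16.4 kcal/mol, on the endo ortho path. The four paths span a range of 2.7 kcal/mol between the lowest and the highest value of the barrier in electronic energy above the separated molecules at ωB97M-V/def2-TZVP//B3LYP-D3(BJ)/def2-SVP in the gas phase in the series. Now exo against endo, one pairing at a time. The barrier in electronic energy above the separated molecules at ωB97M-V/def2-TZVP//B3LYP-D3(BJ)/def2-SVP in the gas phase on the endo ortho path, 16.4 kcal/mol, is lower than that on the exo ortho path, 18.5 kcal/mol. The barrier in electronic energy above the separated molecules at ωB97M-V/def2-TZVP//B3LYP-D3(BJ)/def2-SVP in the gas phase on the exo meta path, 19.1 kcal/mol, is higher than that on the endo meta path, 17.7 kcal/mol.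

Back to the saddle points. Which of the two new bonds has come further on each path? At the transition state of the exo meta path, C4-C3 is less advanced than C1-C5, and at the transition state of the endo meta path, C4-C3 is less advanced than C1-C5. On the ortho side, at the transition state of the exo ortho path, C1-C3 is less advanced than C4-C5, and at the transition state of the endo ortho path, C4-C5 is further along than C1-C3. How far along the whole path does each saddle point sit? The transition state is early in all four paths.

The same saddle points also carry energies from the geometry calculation itself. There the calculation has an 11.1 kcal/mol barrier in electronic energy above the separated molecules at B3LYP-D3(BJ)/def2-SVP in the gas phase on the exo meta path, then a 9.9 kcal/mol barrier in electronic energy above the separated molecules at B3LYP-D3(BJ)/def2-SVP in the gas phase on the exo ortho path. Beside these stand a 10.5 kcal/mol barrier in electronic energy above the separated molecules at B3LYP-D3(BJ)/def2-SVP in the gas phase on the endo meta path and an 8.6 kcal/mol barrier in electronic energy above the separated molecules at B3LYP-D3(BJ)/def2-SVP in the gas phase on the endo ortho path.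

Last question, the product side: how do the reaction energies line up? In rising order of the reaction energy in electronic energy between the separate, relaxed molecules of the two sides at ωB97M-V/def2-TZVP//B3LYP-D3(BJ)/def2-SVP in the gas phase: the endo meta path, -37.9 kcal/mol, and the exo meta path, -37.9 kcal/mol, and the endo ortho path, -37.1 kcal/mol, and the exo ortho path, -37.1 kcal/mol, about the same.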